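Reaction as drawn: `CCC(=O)/[CH:9]=[CH:5]/[CH2:7][B:6](OC)OC>>CCC(=O)[C@H:9]([CH:5]=[CH2:7])[B:6](OC)OC`. Left side: B6 carries two methoxy groups and sits on C7, a methylene end. C7 is bonded to C5, C5-C9 is drawn double, and C9 carries the ketone carbonyl, whose other substituent is an ethyl group. Right side: B6 sits on C9, right beside that carbonyl, and C5 with C7 make a terminal vinyl group. B6-C9 forms and B6-C7 breaks. C7-C5 rises to a double bond and C5-C9 drops to a single bond. As drawn, from left to right, this step is a 1,3-borotropic shift of an allylboron compound.

Blind reasoning on the barrier, before any numbers. The forecaster pictured boron reaching across the allyl framework with its empty p orbital. The forecaster reasoned that the lone pairs of the two methoxy groups would feed into that orbital and make the bridging transition state harder to reach. In the transition state on this path, the ketone carbonyl is s-cis to the reacting C5-C9 double bond. The carbonyl oxygen should point a lone pair toward boron as it nears C9, and that help should be slight.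

Same exercise for the end point of the step. The forecaster reasoned that conjugation between the double bond and the carbonyl would be lost in the product. The forecaster mistakenly held that boron should gain a little by moving from a primary to a secondary carbon, though boron generally prefers the primary one, and added that it might find a weak contact with the carbonyl oxygen. The forecaster concluded that the step would end mildly uphill.

Now the height of the saddle point. Convention for everything below: energies are given in electronic energy at ωB97M-V/def2-TZVP//B3LYP-D3(BJ)/def2-SVP in the gas phase, unless something else is named, and a barrier is counted from the reactant at its lowest located minimum. Bare electronic energy comes first, and here the step has a barrier in electronic energy above the reactant at its lowest located minimum at ωB97M-V/def2-TZVP//B3LYP-D3(BJ)/def2-SVP in the gas phase that comes to 36.8 kcal/mol. The blind forecast of 31.0 kcal/mol for the barrier in electronic energy above the reactant at its lowest located minimum at ωB97M-V/def2-TZVP//B3LYP-D3(BJ)/def2-SVP in the gas phase came out 5.8 kcal/mol too low.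

Same saddle point, other ways of quoting it. With zero-point energy included, the step shows a barrier in electronic energy with zero-point energy above the reactant at its lowest located minimum at ωB97M-V/def2-TZVP//B3LYP-D3(BJ)/def2-SVP in the gas phase that comes to 36.2 kcal/mol. The enthalpy of activation is the enthalpy difference between the saddle point and the reactant: electronic energy plus zero-point and thermal terms, with entropy still out of the count. For this step the calculation finds a barrier in enthalpy above the reactant at its lowest located minimum at ωB97M-V/def2-TZVP//B3LYP-D3(BJ)/def2-SVP in the gas phase that comes to 35.5 kcal/mol. Free energy brings in the next number, a barrier in free energy (harmonic, 1 atm) above the reactant at its lowest located minimum at ωB97M-V/def2-TZVP//B3LYP-D3(BJ)/def2-SVP in the gas phase that comes to 38.7 kcal/mol. Switching the standard state gives a barrier in free energy (harmonic, 1 M) above the reactant at its lowest located minimum at ωB97M-V/def2-TZVP//B3LYP-D3(BJ)/def2-SVP in the gas phase that comes to 38.7 kcal/mol. Treating the low modes after Grimme gives a barrier in free energy (low modes after Grimme, 1 atm) above the reactant at its lowest located minimum at ωB97M-V/def2-TZVP//B3LYP-D3(BJ)/def2-SVP in the gas phase that comes to 37.6 kcal/mol. That treatment at the other standard state gives a barrier in free energy (low modes after Grimme, 1 M) above the reactant at its lowest located minimum at ωB97M-V/def2-TZVP//B3LYP-D3(BJ)/def2-SVP in the gas phase that comes to 37.6 kcal/mol.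

Where does the step lead? The step ends with a reaction energy in electronic energy between the minima at the two ends of the path at ωB97M-V/def2-TZVP//B3LYP-D3(BJ)/def2-SVP in the gas phase that comes to 2.1 kcal/mol. The path also has a reaction energy in electronic energy between the minima at the two ends of the path at B3LYP-D3(BJ)/def2-SVP in the gas phase that comes to 2.1 kcal/mol. The two sides show a reaction energy in electronic energy between the separate, relaxed molecules of the two sides at ωB97M-V/def2-TZVP//B3LYP-D3(BJ)/def2-SVP in the gas phase that comes to 1.9 kcal/mol. On the reaction energy, the blind forecast of 4.0 kcal/mol for the reaction energy in electronic energy between the separate, relaxed molecules of the two sides at ωB97M-V/def2-TZVP//B3LYP-D3(BJ)/def2-SVP in the gas phase came out 2.1 kcal/mol too high.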